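The question: what is the barrier of the step `COC(=O)[CH:1]=[N+:9]=[N-:3].CC(C)OC[C:4]#[CH:6]>>COC(=O)[C@H:1]1[N:9]=[N:3][CH:6]=[C:4]1COC(C)C`, and what does that word cover for one saddle point?

C1 carries the ester group and one hydrogen, and N9 stands between it and the terminal N3. On the alkyne, C4 carries the methylene group of the isopropyl ether, and C6 carries only hydrogen. Two bonds form, C1-C4 and N3-C6, and C1, N9, N3, C6 and C4 close into a five-membered ring. In that ring the ester-bearing C1 stands next to C4.

As drawn, from left to right, this step is a 1,3-dipolar cycloaddition of a diazo compound to an alkyne.

The forecaster reasoned that the ester group would make C1 the nucleophilic end of the dipole, but mistook the cause: the carbon is already that end in a diazo compound, and the ester lowers its nucleophilicity. It reasoned that the alkyne was essentially unactivated. From the structures one would expect C1 to pair more readily with C6, and the pairing with C4 as drawn should be a poorer orbital match. The forecaster expected this pairing to make an already fairly slow addition slower still. It reasoned that two pi bonds would be traded for two sigma bonds, so the step should be strongly downhill.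

Unless something else is named, barriers are counted from the separated molecules and given in electronic energy, in the gas phase, at ωB97M-V/def2-TZVP//B3LYP-D3(BJ)/def2-SVP. The calculation gives an 18.2 kcal/mol barrier in electronic energy above the separated molecules at ωB97M-V/def2-TZVP//B3LYP-D3(BJ)/def2-SVP in the gas phase. As for the height of that climb, the blind forecast of 19.0 kcal/mol for the barrier in electronic energy above the separated molecules at ωB97M-V/def2-TZVP//B3LYP-D3(BJ)/def2-SVP in the gas phase came out 0.8 kcal/mol too high, which counts as a hit.

Now the kind of energy changes, on one and the same saddle point. The first correction brings a 19.4 kcal/mol barrier in electronic energy with zero-point energy above the separated molecules at ωB97M-V/def2-TZVP//B3LYP-D3(BJ)/def2-SVP in the gas phase. Next comes an 18.9 kcal/mol barrier in enthalpy above the separated molecules at ωB97M-V/def2-TZVP//B3LYP-D3(BJ)/def2-SVP in the gas phase. The harmonic treatment of the free energy yields a 32.6 kcal/mol barrier in free energy (harmonic, 1 atm) above the separated molecules at ωB97M-V/def2-TZVP//B3LYP-D3(BJ)/def2-SVP in the gas phase. Grimme's treatment of the low modes yields a 33.5 kcal/mol barrier in free energy (low modes after Grimme, 1 atm) above the separated molecules at ωB97M-V/def2-TZVP//B3LYP-D3(BJ)/def2-SVP in the gas phase.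

The standard state of a free energy for dissolved molecules is the fixed reference concentration assigned to each species. Referred to that concentration, the harmonic treatment brings a 30.7 kcal/mol barrier in free energy (harmonic, 1 M) above the separated molecules at ωB97M-V/def2-TZVP//B3LYP-D3(BJ)/def2-SVP in the gas phase. The low-mode treatment brings a 31.6 kcal/mol barrier in free energy (low modes after Grimme, 1 M) above the separated molecules at ωB97M-V/def2-TZVP//B3LYP-D3(BJ)/def2-SVP in the gas phase.

The level of theory is the other thing to vary. Level after level on the same structures (the saddle point and the minima on both sides, from B3LYP-D3(BJ)/def2-SVP), the barrier in electronic energy above the separated molecules in the gas phase reads 13.1 kcal/mol at B3LYP-D3(BJ)/def2-SVP, 11.5 kcal/mol at B3LYP-D3(BJ)/6-31G(d), 18.3 kcal/mol at M06-2X/6-311+G(d,p), 15.9 kcal/mol at PBE0-D3(BJ)/def2-TZVP and 18.2 kcal/mol at ωB97M-V/def2-TZVP. Taken one at a time against the level of the geometry, from B3LYP-D3(BJ)/def2-SVP to B3LYP-D3(BJ)/6-31G(d)//B3LYP-D3(BJ)/def2-SVP the barrier, counted from the separated molecules, falls by 1.6 kcal/mol; both barriers are in electronic energy in the gas phase. In the second comparison, from B3LYP-D3(BJ)/def2-SVP to M06-2X/6-311+G(d,p)//B3LYP-D3(BJ)/def2-SVP the barrier, counted from the separated molecules, rises by 5.2 kcal/mol; both barriers are in electronic energy in the gas phase. In the third, from B3LYP-D3(BJ)/def2-SVP to PBE0-D3(BJ)/def2-TZVP//B3LYP-D3(BJ)/def2-SVP the barrier, counted from the separated molecules, rises by 2.8 kcal/mol; both barriers are in electronic energy in the gas phase.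

The step leads to the ring. The path shows a reaction energy that comes to -39.5 kcal/mol in electronic energy between the minima at the two ends of the path at B3LYP-D3(BJ)/def2-SVP in the gas phase. The step has a reaction energy that comes to -43.1 kcal/mol in electronic energy between the minima at the two ends of the path at ωB97M-V/def2-TZVP//B3LYP-D3(BJ)/def2-SVP in the gas phase. The calculation also finds a reaction energy that comes to -49.8 kcal/mol in electronic energy between the separate, relaxed molecules of the two sides at ωB97M-V/def2-TZVP//B3LYP-D3(BJ)/def2-SVP in the gas phase. The blind forecast of -39.0 kcal/mol for the reaction energy in electronic energy between the separate, relaxed molecules of the two sides at ωB97M-V/def2-TZVP//B3LYP-D3(BJ)/def2-SVP in the gas phase came out 10.8 kcal/mol too high.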